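The step at issue is this one: `[Rh+2:5]<-1<-2<-3<-4(<-[n:1]5c([nH]c(cc5-c5[cH:3]cccc5O)-c5ccccc5OC)=O)([O:6]C(C(C)(C)C)=[O:4])<-[c]5(C)[c]4([c-]1(C)[c]2(C)[c]35C)C>>[Rh+2:5]<-1<-2<-3<-4<-5(<-[O:6]=C(C(C)(C)C)[OH:4])(<-[c]6(C)[c]2(C)[c]5([c]4(C)[c-]36C)C)[c:3]2c(c(O)ccc2)-c2[n:1]1c([nH]c(-c1c(OC)cccc1)c2)=O`

By the drawing, Rh5-C3 and H3-O4 form, and C3-H3 breaks. As drawn, the step is a metalation of an aromatic carbon by rhodium, with the proton passed to a bound carboxylate. At the start Rh5 holds pentamethylcyclopentadienyl and pivalate. Behind energies and geometries stands OrbMol v2, a neural network potential. Besides these ligands, N1 of the pyrimidinone ring sits on Rh5, and the neighbouring ring carbon carries an aryl ring bearing C3 on one side and a hydroxyl group on the other. The whole is a singly charged cation, treated without a counterion. The start is the form with one arm of the carboxylate free, and the cost of reaching it from the chelate is left out.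

The forecaster had seen the structures, the kind of step and a remark on the starting form, and no number. It reasoned that O4 already stood free and basic, with the pivalate held through O6 alone, which spared the usual cost of opening a chelate. It took the electron-rich carboxylate for a good proton acceptor and the cationic metal for electrophilic enough to polarise C3-H3, and it pictured a concerted cyclic saddle with the metal already near C3 and the hydrogen roughly midway in its transfer, though still nearer carbon. It placed the main penalty in geometry: the aryl ring had to rotate toward the plane of the pyrimidinone to form the metallacycle, against the resistance of the hydroxyl group and the methylated ring ligand, and contacts in the starting minimum might be partly lost at the saddle. That reasoning led it to a moderate barrier. For the product it weighed the strong metal-aryl bond and the neutral acid kept on through O6 against the lost C3-H3 bond and the weaker oxygen donor, and with ring strain added it judged the step slightly uphill. It also looked for a forming distance from Rh5 to C3 a little longer than its final value and a clearly stretched C3-H3 bond.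

OrbMol v2 imitates ωB97M-V/def2-TZVPD, and a small network taught at this level on like steps corrected its electronic energies. Zero-point energy is left out of the electronic energies, and a hydrogen moves in this step. Energies are gas-phase electronic energy, measured from the starting form. The computation finds a 7.2 kcal/mol barrier. One starting conformer underlies the barrier. On the barrier the forecaster named 17.0 kcal/mol, which is 9.8 kcal/mol too high. The second minimum sits 9.6 kcal/mol below the first. The second minimum then faces a barrier that comes to 16.8 kcal/mol for the way back. For end minus start the forecast stood at 2.0 kcal/mol, 11.6 kcal/mol too high.

Rh5-C3 measures 2.23 Å at the saddle, against 2.70 Å in the reactant form and 2.04 Å in the product form. The guess of 2.22 Å for Rh5-C3 at the transition state ended up 0.01 Å too short. In the reactant form C3-H3 is 1.09 Å, at the transition state 1.33 Å. For C3-H3 at the saddle the forecast stood at 1.34 Å, 0.01 Å too long. H3-O4 is 1.33 Å at the transition state and 0.98 Å in the product form. At the saddle point the angle C3-H3-O4 comes to 161°. Rh5-O6 is 2.04 Å in the reactant form, 2.09 Å at the saddle point and 2.17 Å in the product form. The angle O6-Rh5-C3 is 101° in the transition structure. The angle N1-Rh5-C3 runs from 76° in the transition state to 78° in the product form.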